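A: Take the reactant `C=[N:3][C:6]1(N)CC[CH2:4][O:9]1` as drawn. C6 is a ring carbon of a five-membered ring. It bears four different neighbours: the ring oxygen O9, a ring methylene, an amino group, and the imine nitrogen N3, which is doubly bonded to a terminal methylene. C4 is the ring methylene next to O9.

B: And the product?

A: The product is `C=[N:3][CH2:4]CC[C:6](N)=[O:9]`, an open chain. N3 sits on C4, and C6 has become an amide carbon with O9 as its carbonyl oxygen.

B: Which bonds change, then?

A: C4-N3 forms. C4-O9 breaks, and that opens the ring. C6-N3 breaks. C6-O9 rises to a double bond. The reacting atoms N3, C6, O9 and C4 form a ring of four atoms at the transition state.

B: What would one guess from the drawing alone?

A: The forecaster reasoned that the amino group and O9 should steady positive character growing at C6 as its bond to N3 stretches. It reasoned that the departing imine nitrogen could carry negative charge comfortably. The ether bond at C4 was thought to have no such help except the incoming nitrogen. The forecaster concluded that C6-N3 would be the more advanced of the two breaking bonds and largely broken, with C4-O9 expected to be only partly stretched.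

B: And the height of the barrier?

A: The forecaster argued that a tight four-centre array laid over the five-membered ring should be costly. It thought a neutral imine nitrogen attacking a saturated carbon with an alkoxide-like leaving oxygen would make the barrier high.

B: Now the saddle point. How long are the three bonds there?

A: The calculation gives lengths of 2.14 Å for C4-N3 and 2.23 Å for C4-O9 and 1.54 Å for C6-N3 at the transition state.

B: What does that mean for the two distances that were forecast?

A: On the ether bond: the forecast of 1.90 Å for C4-O9 was 0.33 Å too short. On the bond from C6 to the imine nitrogen: the forecast of 2.00 Å for C6-N3 was 0.46 Å too long.

B: Lengths are one measure. What about bond orders?

A: A word on definitions: bond orders are Wiberg bond orders in the IAO basis and charges are IAO charges, at B3LYP-D3(BJ)/def2-SVP on the data set's geometries. For the two breaking bonds, the bond order of C4-O9 at the transition state, 0.36, is smaller than that of C6-N3, 0.80.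

B: How far has each bond come?

A: In shares of the change: C4-O9 has made 62% of its change in bond order at the transition state, and C6-N3 has made 17% of its change in bond order. For the new bond, C4-N3 has made 37% of its change in bond order.

B: Which of the two bonds at C4 has changed further?

A: At the transition state, C4-O9 is further along than C4-N3. On the two breaking bonds: the blind forecast that C6-N3 would be further along than C4-O9 at the transition state does not hold: C4-O9 is further along than C6-N3 at the transition state.

B: Does O9 carry charge at that point?

A: The calculation gives O9 with a charge of -0.60 e at the transition state and C6 with a charge of 0.43 e.

B: Where does the saddle point stand between the two sides?

A: On average, the three forming and breaking bonds have made 38% of their change in bond order on average, and this is an early transition state.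

B: Then the energies. On what footing are they given?

A: For everything that comes now, the level is B3LYP-D3/TZVP in the gas phase and the energies are given in electronic energy, unless something else is named; a barrier is counted from the reactant as the data set optimised it on its own. The saddle point and the energies, at B3LYP-D3/TZVP, come from the RGD1 data set, which assigned the saddle point to this reaction with a trained classifier and reports no path followed from it at a DFT level; ours, on the data set's geometries, are the bond orders and charges, at B3LYP-D3(BJ)/def2-SVP.

B: How high is the barrier?

A: The calculation gives a barrier in electronic energy at B3LYP-D3/TZVP in the gas phase (above the reactant as the data set optimised it on its own) that comes to 70.6 kcal/mol. On that number: the blind forecast of 40.0 kcal/mol for the barrier in electronic energy at B3LYP-D3/TZVP in the gas phase (above the reactant as the data set optimised it on its own) was 30.6 kcal/mol too low.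

B: How do the two sides compare?

A: The calculation gives a reaction energy in electronic energy at B3LYP-D3/TZVP in the gas phase (between the molecules of the two sides, each as the data set optimised it on its own) that comes to -22.5 kcal/mol.

B: And the way back?

A: For the back reaction the calculation gives a 93.2 kcal/mol reverse barrier in electronic energy at B3LYP-D3/TZVP in the gas phase (above the product as the data set optimised it on its own).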